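How high is the barrier, you ask? Begin with the drawings and hold the energies back for a moment. Both energies and geometries were produced by a neural network potential named OrbMol v2. Each structure below carries numbered atoms, and those numbers are your map. The step, each time, is the passage of two linked aromatic rings through one plane. Put a finger on the bond that turns, then read the atoms on either side of it.

Take `[c:8]1(-[c:7]2[c:6](cc3c([cH:2]2)sc(NC(=O)NCC)n3)[O:5]C)[cH:4]ccc[c:3]1OC`, compound P. Here C7-C8 joins the benzene half of a benzothiazole to a phenyl ring. The thiazole ring carries a urea, and the far nitrogen of that urea bears an ethyl group. Next to the axis of compound P, C6 bears a methoxy group, C2 bears a hydrogen, C3 bears a methoxy group and C4 bears a hydrogen. At the saddle point C6 of compound P faces C4 and C2 faces C3. At the start the twist of one ring against the other of compound P is about 60°, at the saddle point 0°, at the end about 60°. Where C6 of compound P passes C4, O5···H4 closes to 1.92 Å at the transition state.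

Now look at `C1N(CCN/N=[CH:10]/[c:15]2ccc[cH:17][c:13]2-[c:16]2[c:12]([O:14]C)ccc[cH:11]2)CCC[C@@H]1C(O)=O`, compound Q. A pair of benzene rings meets at C16-C13. A hydrazone chain leaves the ring at C15 and reaches the nitrogen of a piperidine ring, and a carboxylic acid sits on a ring carbon with a defined stereocentre. Of the four atoms beside the axis of compound Q, C15 bears an alkene or imine carbon, C17 bears a hydrogen, C12 bears a methoxy group and C11 bears a hydrogen. At the saddle point C12 of compound Q faces C17 and C11 faces C15. At the start the angle between the two ring planes of compound Q is about 60°, at the saddle point 6°, at the end about 70°. The group joined through C15-C10 of compound Q turns as well. At the saddle point, where C12 of compound Q meets C17, O14···H17 is down to 1.95 Å.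

The last drawing is `[c:22]1(OC)ccc[cH:24][c:18]1-[c:19]1[c:23]2c(s[cH:25]1)c(n(c[n:20]2)-c1ccc(OC)cc1)=O`, compound R. In this one, C19-C18 joins a phenyl ring to the thiophene ring of a thienopyrimidinone. The pyrimidinone ring is fused to that thiophene, its carbonyl carbon is bonded to the thiophene carbon bearing sulfur, and its ring nitrogen carries a methoxyphenyl group. Next to the axis of compound R, C22 bears a methoxy group, C24 bears a hydrogen, C23 belongs to a fused ring and C25 bears a hydrogen. Going through the plane brings C23 of compound R past C24 and C25 past C22. The twist of one ring against the other of compound R moves from about 40° through 0° at the saddle to about 40°. Where C23 of compound R passes C24, N20···H24 closes to 2.11 Å in the transition state.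

How do the barriers rank? Lay the neighbours of each axis side by side before you answer, and then look past them to the rest of each drawing. These molecules differ in more than the groups next to the axis. Keep that in view as the energies arrive.

Values are gas-phase electronic energy, measured from the first minimum. The calculation gives a 2.3 kcal/mol barrier for compound R and a climb of 10.1 kcal/mol to the saddle point for compound P. The remaining entry is a 19.0 kcal/mol barrier for compound Q. A single starting conformer stands behind each barrier. End minus start of compound P is 0.0 kcal/mol, too little to call one the lower. The potential approximates ωB97M-V with def2-TZVPD. End minus start of compound Q is 0.9 kcal/mol, too little to call one the lower. A single way over the top was found per molecule, and more may exist. End minus start of compound R is 0.0 kcal/mol, too little to call one the lower. Ranked by rising barrier: compound R, compound P, compound Q.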